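The drawing, `c1ccc([C:3]#[N+:6][S-:1])cc1.c1ccc([C:7]#[CH:2])nc1>>c1ccc(-[c:3]2[n:6][s:1][c:7](-c3ccccn3)[cH:2]2)cc1`, shows what sits where. In `[S-:1][N+:6]#[C:3]c1ccccc1` a phenyl ring hangs on C3, and C3 is joined by a triple bond to N6, which carries S1 at the end of the chain. N6 bears a formal plus charge and S1 a formal minus charge. In `[CH:2]#[C:7]c1ccccn1` the triple bond runs between C7 and C2. C7 carries a pyridine ring, joined through the ring carbon next to the ring nitrogen, and C2 carries a hydrogen.

As drawn, from left to right, this step is a 1,3-dipolar cycloaddition of a nitrile sulfide to an alkyne.

Two bonds form, C3-C2 and S1-C7. So the carbon with the phenyl ring ends up bonded to the carbon with the hydrogen, and the sulfur ends up bonded to the carbon with the pyridine ring. C3-N6 and C2-C7 stand as triple bonds on the left of the drawing and as ring bonds on the right. The product has a new five-membered ring holding one sulfur, one nitrogen and three carbons, with the phenyl ring and the pyridine ring as its two substituents. Going round that ring, the atoms run S1, N6, C3, C2, C7 and back to S1. C2 keeps its hydrogen, and no atom leaves either partner.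

A chemist planning to make this ring wants to know about the climb, and the ground rules for the numbers come here. Unless the sentence names something else, read every energy as electronic energy at B3LYP-D3(BJ)/def2-SVP in the gas phase and every barrier as measured from the complex of the two partners. The charges are IAO charges and the bond orders are of Wiberg's kind, in the IAO basis.

The bonds to watch are C3-C2 and S1-C7. Where does the transition state lie along the stretch in which they change? 25% of the stretch of the path in which the bonds change lies before the transition state. Look at the atoms C3, C2, S1 and C7 there: the point at 25% of the stretch of the path in which the bonds change has an electronic energy at B3LYP-D3(BJ)/def2-SVP in the gas phase of 16.2 kcal/mol above the complex of the two partners, with 2.46 Å for C3-C2 (bond order 0.17), 2.65 Å for S1-C7 (0.20).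

How high is the barrier? The calculation finds a barrier that comes to 16.2 kcal/mol above the complex of the two partners, in electronic energy at B3LYP-D3(BJ)/def2-SVP in the gas phase, set beside a barrier that comes to 18.2 kcal/mol above the complex of the two partners, in electronic energy at ωB97M-V/def2-TZVP//B3LYP-D3(BJ)/def2-SVP in the gas phase.

At the transition state, how far have the two forming bonds come? At the transition state the two forming bonds stand, on average, at 16% of their change in bond order; under 40% counts as early and over 60% as late, so it is early; the per cent of the stretch measures something else, the place on the way. The path runs in one stage.

Then come S1-C7 and C3-C2 again: the point at 99% of the stretch of the path in which the bonds change has an electronic energy at B3LYP-D3(BJ)/def2-SVP in the gas phase of 56.5 kcal/mol below the complex of the two partners, with 1.49 Å for C3-C2 (bond order 1.19), 1.86 Å for S1-C7 (1.08). The path goes on beyond the point at 99% of that stretch: the energy there is still 17.0 kcal/mol above the minimum at the product end of the path. For the step as drawn, the calculation gives a -73.5 kcal/mol reaction energy between the minima at the two ends of the path, in electronic energy at B3LYP-D3(BJ)/def2-SVP in the gas phase.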